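`COC(=O)c1ccc([C:1]#[N+:9][N-:6][C:8](C)=[O:7])cc1`

The reacting atoms are flanked by two groups as drawn: C8 bears a methyl group, and C1 bears a benzene ring whose para position carries a methyl ester group, as the reaction shows: `COC(=O)c1ccc([C:1]#[N+:9][N-:6][C:8](C)=[O:7])cc1>>COC(=O)c1ccc(-[c:1]2[n:9][n:6][c:8](C)[o:7]2)cc1`. As drawn, from left to right, this step is a ring closure of an N-acyl nitrile imine to a 1,3,4-oxadiazole. The reactant `COC(=O)c1ccc([C:1]#[N+:9][N-:6][C:8](C)=[O:7])cc1` is one molecule in which C1, N9, N6, C8 and O7 are linked in that sequence as an open chain. C1 and N9 share a triple bond, N9 bears a formal positive charge, N6 bears a formal negative charge, and C8 and O7 share a double bond. The product `COC(=O)c1ccc(-[c:1]2[n:9][n:6][c:8](C)[o:7]2)cc1` is one molecule with no formal charges, and it contains a five-membered ring of two carbon atoms, two nitrogen atoms and one oxygen atom. The new bond is C1-O7, which joins the two ends of the chain and closes the ring. No bond between these five atoms is lost. C1 has two bonded neighbours in the reactant and three in the product, and O7 has one in the reactant and two in the product. In the ring as written with localised bonds, C8-O7 drops to a single bond and N6-C8 rises to a double bond. C1-N9, a triple bond in the reactant, is a double bond in the product. The class is one in which one molecule becomes another; everything here is at B3LYP-D3(BJ)/def2-SVP in the gas phase, the geometries and harmonic frequencies too; the two reaction energies told here are taken between the reactant and the product, each at its lowest located minimum, as the product side's energy less the reactant side's. The electronic reaction energy of this step, -33.2 kcal/mol, becomes -31.3 kcal/mol with zero-point energy: the correction amounts to +1.9 kcal/mol. Zero-point energy is what vibrations hold even at absolute zero; no molecule is gained or lost here, so the correction reflects stiffer or softer vibrations, not more or fewer of them. Over 14,077 computed steps of every class in which one molecule becomes another (up to 26 non-hydrogen atoms), the corrections have their median at 0.0 kcal/mol; -0.9 kcal/mol to +1.8 kcal/mol holds four in five; for a step whose class is not counted, that gives: the electronic reaction energy as it stands, margin 1.8 kcal/mol. Narrowed to this class (134 counted steps) the median correction is +1.6 kcal/mol and four in five fall between +1.5 kcal/mol and +1.9 kcal/mol; this step's own correction lies at the upper end of that range. Knowing the class sharpens the estimate: add 1.6 kcal/mol to the electronic reaction energy of a further step to reach the one with zero-point energy, margin 0.3 kcal/mol (how far that range reaches from its median); both margins are on the correction between the two kinds of energy, neither on the level's own error. On this step the coarser rule adds nothing: -33.2 kcal/mol against -31.3 kcal/mol computed, 1.9 kcal/mol apart, outside the coarser rule's margin of 1.8 kcal/mol. With the class known, -33.2 kcal/mol plus 1.6 kcal/mol comes to -31.6 kcal/mol, which leaves 0.3 kcal/mol to the computed -31.3 kcal/mol, inside the class's margin of 0.3 kcal/mol; of the two the class's rule lands nearer. With the geometries unchanged, a better level, ωB97M-V/def2-TZVP, gives this step an electronic reaction energy of -42.4 kcal/mol.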